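`Cl[C:3]1=[CH:2][C:5](=[O:7])[C:10](=[O:1])[O:9]1>>Cl[C:3]([CH:2]=[C:5]=[O:7])=[O:9].[C-:10]#[O+:1]`

`C[Si](C)(C)[C:3]1=[CH:2][C:5](=[O:7])[C:10](=[O:1])[O:9]1>>C[Si](C)(C)[C:3]([CH:2]=[C:5]=[O:7])=[O:9].[C-:10]#[O+:1]`

Each of the two reactions drawn here, read from left to right, is a loss of carbon monoxide from a furan-2,3-dione to an alpha-oxoketene.

The single change between the two structures stands on C3: the chloro member carries a chlorine atom there, and the trimethylsilyl member carries a trimethylsilyl group, bonded through silicon. Everything else in the two reactants is the same. Each reactant is a five-membered ring of four carbons and one oxygen. Around the ring, C3 is double-bonded to C2, which bears one hydrogen; C2 is bonded to C5, a carbonyl carbon with O7; C5 is bonded to C10, a second carbonyl carbon with O1; C10 is bonded to the ring oxygen O9, and O9 closes the ring at C3. In both reactions O9-C10 breaks and C10-C5 breaks, and no new bond forms between atoms that were apart. O9-C3 rises to a double bond, C5-C2 rises to a double bond, C10-O1 rises to a triple bond, and C2-C3 drops to a single bond. The changed group therefore sits on an atom outside both breaking bonds, next to O9, which is one end of O9-C10. C10 and O1 depart as carbon monoxide. The other product is an open chain: C5 is the ketene carbon, C2 joins it to C3, and C3 is a carbonyl carbon with O9 that still bears the chlorine atom or the trimethylsilyl group.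

A gap is called only where it is larger than 1.0 kcal/mol; one set of geometries, from B3LYP-D3(BJ)/def2-SVP, serves both levels; the zero of both barriers is the reactant at its lowest located minimum; electronic energy and the gas phase hold for every barrier here.

At B3LYP-D3(BJ)/def2-SVP the calculation gives 17.6 kcal/mol for the chloro member and 29.7 kcal/mol for the trimethylsilyl member, a gap of 12.1 kcal/mol with the chloro member as the lower.

At ωB97M-V/def2-TZVP, the chloro member has a barrier of 18.4 kcal/mol and the trimethylsilyl member one of 31.2 kcal/mol; between the two lies a gap of 12.8 kcal/mol, the chloro member being the lower.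

From B3LYP-D3(BJ)/def2-SVP to ωB97M-V/def2-TZVP the chloro member's barrier moves by +0.8 kcal/mol and the trimethylsilyl member's by +1.5 kcal/mol; the trimethylsilyl member's barrier less the chloro member's makes a gap of +12.1 kcal/mol before the change and of +12.8 kcal/mol after, a move of 0.7 kcal/mol.

Among 345 counted pairs that 238 reactions of the class form, the median size of a barrier's move is 0.7 kcal/mol, that of a gap's move 0.5 kcal/mol; 1.9 kcal/mol or less holds for eight of ten gaps; the order that is called at B3LYP-D3(BJ)/def2-SVP, in 196 pairs, stands at ωB97M-V/def2-TZVP in 171, is turned round in 2 and is too close to call in 23; this pair is among those counted.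

If a further pair of this class is in question, carry the gap over from B3LYP-D3(BJ)/def2-SVP to ωB97M-V/def2-TZVP unchanged and allow 1.9 kcal/mol, which covers eight cases of ten; a barrier by itself moves by 0.7 kcal/mol in the median, more than a gap (0.5 kcal/mol) but less than twice as far; the 1.9 kcal/mol comes from the spread of the gaps' moves and holds nothing of the error of either level.

For this pair the gap's move is 0.7 kcal/mol: within the 1.9 kcal/mol of eight in ten; the chloro member has the lower barrier at B3LYP-D3(BJ)/def2-SVP and at ωB97M-V/def2-TZVP alike: the order holds.

How often such an estimate holds was counted on some computed cases of the class; for further cases it may hold less often.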